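`O=[c:9]1[o:6][n:7][c:5](-[c:1]2ccc(-c3ccco3)nc2)[o:4]1`

Look at four bonds, C1-N7, C1-C5, N7-O6 and C9-O4, in this reaction: `O=[c:9]1[o:6][n:7][c:5](-[c:1]2ccc(-c3ccco3)nc2)[o:4]1>>O=[C:9]=[O:6].c1coc(-c2cc[c:1]([N:7]=[C:5]=[O:4])cn2)c1`. The step drawn here, read from left to right, is a loss of carbon dioxide from a dioxazolone to an isocyanate (the Lossen type).

What do you have on the left? One molecule, and at its heart a five-membered ring of two carbons, two oxygens and one nitrogen. How is that ring joined up? C9 is the carbonyl carbon, bonded to O6 and to O4 in the ring. O6 is bonded to N7, N7 is doubly bonded to C5, and C5 closes the ring through O4. What hangs on the ring? C5 carries a pyridine ring, attached through C1. That pyridine has a furan ring on the carbon next to the pyridine nitrogen, para to C1.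

And on the right? You have two molecules. One is carbon dioxide, built from C9, O6 and the carbonyl oxygen. The other is the isocyanate, where N7 is doubly bonded to C5 and C5 is doubly bonded to O4.

Which bond is new? C1-N7 forms, and that puts N7 directly on the pyridine ring. Which bonds are gone? C1-C5 breaks, N7-O6 breaks and C9-O4 breaks, three bonds lost, and the five-membered ring is opened. What becomes of the two ring C-O bonds that survive? C5-O4 rises to a double bond, and O6-C9 rises to a double bond.

The geometries, the harmonic frequencies and the energies all come from one level, B3LYP-D3(BJ)/def2-SVP in the gas phase; the class is one in which one molecule becomes two; the two reaction energies told here are taken between the separate, relaxed molecules of the two sides, as the product side's energy less the reactant side's. The electronic reaction energy of this step, -41.0 kcal/mol, becomes -43.6 kcal/mol with zero-point energy: the correction amounts to -2.6 kcal/mol. Zero-point energy is what vibrations hold even at absolute zero; one molecule ends as two, so some vibrations have turned into free motion, and the product side holds less zero-point energy. Taking every class together, over 8,144 computed steps in which one molecule becomes two, none larger than 24 non-hydrogen atoms, around a median of -3.8 kcal/mol, four in five of the corrections lie from -5.0 kcal/mol to -2.4 kcal/mol; for a step whose class is not counted, that gives: electronic reaction energy less 3.8 kcal/mol, margin 1.4 kcal/mol. Within the class, over 256 counted steps, the correction has its median at -2.6 kcal/mol; -2.8 kcal/mol to -2.5 kcal/mol holds four of five; the step told here stands inside that range. With the class known, take 2.6 kcal/mol off a further step's electronic reaction energy to get the one with zero-point energy, with a margin of 0.2 kcal/mol (how far that range reaches from its median); a margin here is on the correction alone, not on the reaction energy's own accuracy. For this step the coarser estimate is -44.8 kcal/mol, the computed value -43.6 kcal/mol: 1.2 kcal/mol away, inside the coarser rule's margin of 1.4 kcal/mol. With the class's median, -41.0 kcal/mol less 2.6 kcal/mol, the estimate for this step, -43.6 kcal/mol, meets the computed value to the tenth; the nearer estimate is the class's.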